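In `C[C:1]1=[CH:7][CH2:12][CH2:13][CH:3]=[C:11]1c1ccncc1` a methyl group stands on C1 and a pyridine ring on C11. C7 lies between C1 and C12, and C3 lies between C11 and C13, so neither group is bonded to C12 or C13. These two carbons hold the named hydrogens H12 and H13. The other molecule, `Cl[C:6]#[CH:10]`, bears chlorine on C6 and hydrogen on C10. Drawn whole, the reaction is `C[C:1]1=[CH:7][CH2:12][CH2:13][CH:3]=[C:11]1c1ccncc1.Cl[C:6]#[CH:10]>>C[c:1]1[cH:7][cH:12][cH:13][cH:3][c:11]1-c1ccncc1.Cl[CH:6]=[CH2:10]`.

H12 moves from C12 to C10, and H13 moves from C13 to C6. Thus C12-H12 and C13-H13 break, while H12-C10 and H13-C6 form. The step drawn here, read from left to right, is a transfer of two hydrogens from a cyclohexadiene to an alkyne, drawn as one step.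

How high is the saddle point of this step? One saddle point can carry several numbers, so what does each of them refer to? Unless something else is named, barriers are counted from the separated molecules and given in electronic energy, in the gas phase, at ωB97M-V/def2-TZVP//B3LYP-D3(BJ)/def2-SVP. On that footing, the calculation finds a barrier of 33.2 kcal/mol at ωB97M-V/def2-TZVP//B3LYP-D3(BJ)/def2-SVP in the gas phase, in electronic energy, above the separated molecules.

What happens once the vibrations enter? With the zero-point term, the step has a barrier of 30.4 kcal/mol at ωB97M-V/def2-TZVP//B3LYP-D3(BJ)/def2-SVP in the gas phase, in electronic energy with zero-point energy, above the separated molecules. Enthalpy comes next, and here the climb comes out as a barrier of 29.8 kcal/mol at ωB97M-V/def2-TZVP//B3LYP-D3(BJ)/def2-SVP in the gas phase, in enthalpy, above the separated molecules. Free energy is the following kind, and for it the step shows a barrier of 40.8 kcal/mol at ωB97M-V/def2-TZVP//B3LYP-D3(BJ)/def2-SVP in the gas phase, in free energy (harmonic, 1 atm), above the separated molecules.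

What of the low modes? Their treatment brings a barrier of 41.8 kcal/mol at ωB97M-V/def2-TZVP//B3LYP-D3(BJ)/def2-SVP in the gas phase, in free energy (low modes after Grimme, 1 atm), above the separated molecules.

Which standard state is meant? A standard state is the fixed concentration of each dissolved species to which a free energy is referred. With a concentration as the reference, the step has a barrier of 39.9 kcal/mol at ωB97M-V/def2-TZVP//B3LYP-D3(BJ)/def2-SVP in the gas phase, in free energy (low modes after Grimme, 1 M), above the separated molecules. The harmonic counterpart is a barrier of 38.9 kcal/mol at ωB97M-V/def2-TZVP//B3LYP-D3(BJ)/def2-SVP in the gas phase, in free energy (harmonic, 1 M), above the separated molecules.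

From where does the count begin? The two partners also form a complex, and that minimum offers a second zero. Counted from there, the step has a barrier of 36.7 kcal/mol at ωB97M-V/def2-TZVP//B3LYP-D3(BJ)/def2-SVP in the gas phase, in electronic energy, above the complex of the two partners. The same zero brings a barrier of 34.2 kcal/mol at ωB97M-V/def2-TZVP//B3LYP-D3(BJ)/def2-SVP in the gas phase, in free energy (low modes after Grimme, 1 atm), above the complex of the two partners. Counted from the complex of the two partners the barrier in electronic energy at B3LYP-D3(BJ)/def2-SVP in the gas phase is 5.0 kcal/mol higher than counted from the separated molecules. Keep basis-set superposition in mind: with a double-zeta basis, partners that sit close use each other's basis functions, so the complex and the saddle point both come out a few kcal/mol too low relative to the separated molecules.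

Where does the step lead? The step has a -58.6 kcal/mol reaction energy at ωB97M-V/def2-TZVP//B3LYP-D3(BJ)/def2-SVP in the gas phase, in electronic energy, between the minima at the two ends of the path. The step also has a -62.9 kcal/mol reaction energy at B3LYP-D3(BJ)/def2-SVP in the gas phase, in electronic energy, between the minima at the two ends of the path.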